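Student: Which bonds change when this chain with its cyano group comes apart, and how high is the barrier of that step?

Tutor: Look at what sits on the reacting atoms in `N#C[C:4](=O)[CH2:5][CH:3]=O>>O=[C:3]=[CH2:5].N#C[CH:4]=O`: C3 is an aldehyde carbon with its oxygen and H3, C4 is a ketone carbon with its oxygen and the cyano group, and C5 is the methylene carbon that joins them. The steps of one class all share one pattern of changing bonds between the same elements; in this step a carbon-hydrogen bond forms, a carbon-carbon bond breaks, a carbon-hydrogen bond breaks and a carbon-carbon single bond becomes a double bond; the members are steps that start from one molecule, taken from two public data sets and computed anew. For the class it counts which bonds change and which of them share an atom, nothing else in the molecule; no member has more than 10 non-hydrogen atoms.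

The reactant is one open chain holding a nitrile, a ketone and an aldehyde, and the products are two separate molecules, ketene and formyl cyanide. H3, the aldehyde hydrogen, is the atom that changes partners: C3-H3 breaks and C4-H3 forms. C5-C4 breaks, which parts the chain between the methylene carbon and the ketone carbon. C5-C3 rises to a double bond. At the saddle point the reacting atoms C3, C5, C4 and H3 form a ring of four atoms. New in the ketene is that double bond, with C3 bearing its oxygen and C5 its two hydrogens. New in the formyl cyanide is the former H3 on C4, which now is an aldehyde carbon.

Both barriers count from the minimum at the reactant end of the path, at B3LYP-D3(BJ)/def2-SVP in the gas phase, with geometries and harmonic frequencies of that level; in this class one molecule passes through the saddle point. No vibration is ever at rest; what all of them keep at absolute zero is the zero-point energy, and its change enters the barrier. In electronic energy the barrier is 68.4 kcal/mol, with zero-point energy 64.9 kcal/mol: this step's correction comes to -3.5 kcal/mol. Four in five of 270 counted steps of the class show a correction from -5.7 kcal/mol to -2.9 kcal/mol, median -3.7 kcal/mol; this step's correction lies inside that range. For a further step of the class: its electronic barrier less 3.7 kcal/mol, margin 2.0 kcal/mol: enough in at least four of five counted steps. Here: 64.7 kcal/mol with the median correction, 64.9 kcal/mol by the calculation: 0.2 kcal/mol apart, inside the margin.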